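No bond has started to change at the reactant end of the path, and the molecule there is a single ring, `COC[C@H:7]1[CH:8]=[CH:6][CH2:4][C:1](=O)[O:5]1`. Six atoms make up that ring: C1, C4, C6, C8, C7 and O5. C1 is the carbonyl carbon of a cyclic ester; it carries the carbonyl oxygen outside the ring and is bonded to the ring oxygen O5 and to the methylene carbon C4. O5 links C1 to C7. C7 is a stereocentre: it bears one hydrogen and a methoxymethyl group, and it is bonded to O5 and to C8. C8 and C6 are the alkene carbons of the ring, each with one hydrogen, joined by the one carbon-carbon double bond that the ring contains. C6 is bonded to C4, and the methylene group therefore stands between the alkene and the carbonyl carbon. The step as drawn is `COC[C@H:7]1[CH:8]=[CH:6][CH2:4][C:1](=O)[O:5]1>>COC/[CH:7]=[CH:8]/[CH:6]=[CH2:4].O=[C:1]=[O:5]`. The step drawn here, read from left to right, is a retro-hetero-Diels-Alder loss of carbon dioxide from a 3,6-dihydro-2-pyranone to a diene.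

Setting the two sides against each other gives the changes in bonding. Two bonds break, C4-C1 and C7-O5, and both are ring bonds. They are the two ring bonds that attach the atoms C1 and O5 to the rest of the ring. C1 and O5 leave as one unit, the carbon dioxide `O=[C:1]=[O:5]`. In that unit O5-C1 rises to a double bond, and C1 retains its original carbonyl oxygen. The four remaining ring carbons, C7, C8, C6 and C4, stay linked as an open chain, the diene `[CH2:4]=[CH:6]/[CH:8]=[CH:7]/COC`. In this chain C4-C6 rises to a double bond, C8-C7 rises to a double bond, and C6-C8 drops to a single bond. C4 becomes the methylene end of the diene. The methoxymethyl group stays on C7, which is now an alkene carbon with one hydrogen, and the product is drawn trans about C8-C7. Among the four chain carbons, C7 alone bears a group other than hydrogen; C8, C6 and C4 carry hydrogens only.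

A bond's progress is the share made of its change in Wiberg bond order from end to end of the path; the energies, electronic, in the gas phase, at B3LYP-D3(BJ)/def2-SVP, count from the minimum at the reactant end of the path. The step has a barrier of 34.3 kcal/mol and a reaction energy of +1.1 kcal/mol. At the saddle point C4-C1 measures 1.77 Å (bond order 0.62) and C7-O5 measures 2.23 Å (bond order 0.24). At the saddle point the two breaking bonds have come 55% of their way on the mean; its class, 409 steps computed alike, has a median of 53%, with eight of ten from 50% to 56%: this step lies at the upper edge of that span, within a point of its end. Halved at the median of their reaction energies, -0.4 kcal/mol, these steps show a median of 53% at the saddle points of the half with the lower reaction energies and of 54% in the other half: within a point of each other: in this class the two halves do not part; this step is of the half with the higher reaction energies. Three classes computed alike, in the order of their median reaction energies, each with that median and with the median of how far the bonds have come at its saddle points: an intramolecular Diels-Alder reaction, 166 steps: -36.3 kcal/mol, 35%; a 1,3-dipolar cycloaddition of an azide to an alkene, 434 steps: -21.0 kcal/mol, 35%; this step's class, 409 steps: -0.4 kcal/mol, 53%. In 0 of every 100 steps of this step's class the bond that stands in C4-C1's place is further along at the saddle point than the one in C7-O5's, in 100 the other way round; in 0 the two are level or no call can be made; in this step C7-O5 is the further along. On a next step of this step's class allow for 3 points to either side of the class's median: eight of ten or more of its steps lie within that.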